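The reactant `CC(C)[C@H:3](C)[CH2:9][N+:6](C)(C)[O-:1]` has a methyl group, an isopropyl group and H3 on C3. Next to C3 stands C9, a methylene carbon bonded to N6. N6 carries two methyl groups and O1, with a formal positive charge on N6 and a formal negative charge on O1.

Which bonds must change? The products `[CH2:9]=[C:3](C)C(C)C` and `C[N:6](C)[OH:1]` settle that. H3-O1 forms, H3-C3 breaks and C9-N6 breaks. C3-C9 rises to a double bond.

How hard should this be? The forecaster pictured a single cyclic step. It reasoned that the groups on C3 should ease the climb a little. The forecaster argued that the cyclic path should keep the climb in check. It expected the transfer of H3 to a weakly basic oxygen to cost bond reorganization all the same.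

Which way should the energy of the step go? The forecaster reasoned that a carbon-hydrogen bond and a carbon-nitrogen bond would be traded for an oxygen-hydrogen bond and a carbon-carbon pi bond. It expected the loss of charge separation to bring a large stabilization. It thought that one molecule becoming two should help, and it concluded that the step should be clearly downhill.

How high is the climb, then? Unless something else is named, an energy here is an electronic energy at ωB97M-V/def2-TZVP on geometries from B3LYP-D3(BJ)/def2-SVP in the gas phase, and a barrier is counted from the reactant at its lowest located minimum. For this saddle point, the calculation arrives at a barrier in electronic energy above the reactant at its lowest located minimum at ωB97M-V/def2-TZVP//B3LYP-D3(BJ)/def2-SVP in the gas phase that comes to 27.6 kcal/mol. The blind forecast of 27.0 kcal/mol for the barrier in electronic energy above the reactant at its lowest located minimum at ωB97M-V/def2-TZVP//B3LYP-D3(BJ)/def2-SVP in the gas phase came out 0.6 kcal/mol too low, which counts as a hit.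

What of the two ends of the step? The calculation assigns them a 3.2 kcal/mol reaction energy in electronic energy between the separate, relaxed molecules of the two sides at ωB97M-V/def2-TZVP//B3LYP-D3(BJ)/def2-SVP in the gas phase. As for the balance of the two sides, the blind forecast of -15.0 kcal/mol for the reaction energy in electronic energy between the separate, relaxed molecules of the two sides at ωB97M-V/def2-TZVP//B3LYP-D3(BJ)/def2-SVP in the gas phase came out 18.2 kcal/mol too low.

How far does the barrier move with the level, on the same structures? With the saddle point and the minima on both sides kept as optimised at B3LYP-D3(BJ)/def2-SVP, the barrier in electronic energy above the reactant at its lowest located minimum in the gas phase comes to 18.7 kcal/mol at B3LYP-D3(BJ)/def2-SVP, 28.5 kcal/mol at M06-2X/6-31G(d), 28.8 kcal/mol at M06-2X/def2-TZVP, 26.4 kcal/mol at ωB97X-D/def2-TZVP and 27.6 kcal/mol at ωB97M-V/def2-TZVP. Set against B3LYP-D3(BJ)/def2-SVP, M06-2X/6-31G(d)//B3LYP-D3(BJ)/def2-SVP raises the barrier, counted from the reactant at its lowest located minimum, by 9.8 kcal/mol, both in electronic energy in the gas phase. Next, set against B3LYP-D3(BJ)/def2-SVP, M06-2X/def2-TZVP//B3LYP-D3(BJ)/def2-SVP raises the barrier, counted from the reactant at its lowest located minimum, by 10.1 kcal/mol, both in electronic energy in the gas phase. And set against B3LYP-D3(BJ)/def2-SVP, ωB97X-D/def2-TZVP//B3LYP-D3(BJ)/def2-SVP raises the barrier, counted from the reactant at its lowest located minimum, by 7.7 kcal/mol, both in electronic energy in the gas phase.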